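The question is which bonds change in the step drawn here, how its barrier stands among those of its class, and what margin to keep on a further step.

In `CCC(=O)[N-:5][N+:3](C)=[CH2:8].N#CC[CH:7]=[CH2:6]>>CCC(=O)[N:5]1[N:3](C)[CH2:8][CH2:6][C@H:7]1CC#N`, the nitrogen N5 bears a propanoyl group and the formal negative charge, its neighbour N3 bears a methyl group and the formal positive charge, and N3 is doubly bonded to the methylene carbon C8.

As drawn, from left to right, this step is a 1,3-dipolar cycloaddition of an azomethine imine to an alkene.

The alkene `[CH2:6]=[CH:7]CC#N` is a terminal one: C6 is its methylene end, and C7 bears one hydrogen and a cyanomethyl group. The three atoms of the dipole `[CH2:8]=[N+:3](C)[N-:5]C(=O)CC` run C8, N3, N5, with N3 in the middle, and its two ends are the atoms that bond to the alkene. Two bonds form: C8-C6 forms between the two methylene carbons, and N5-C7 forms between the acylated nitrogen and the substituted alkene carbon. C8-N3 drops to a single bond, and C6-C7 drops to a single bond. The product `CCC(=O)[N:5]1[C@H:7](CC#N)[CH2:6][CH2:8][N:3]1C` holds a new five-membered ring of N5, N3, C8, C6 and C7, carries neither formal charge, and has C7 as a stereocentre bonded to N5.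

B3LYP-D3(BJ)/def2-SVP for energies, geometries and harmonic frequencies alike, ideal gases at 298.15 K and 1 atm each; in this class two molecules meet at the saddle point, and barriers count from the separated molecules. The path computed for this step runs through the endo saddle point. A free energy of activation holds more than the electronic barrier: the changes in zero-point energy and thermal enthalpy, and the entropy change times minus the temperature. +15.4 kcal/mol: that is the correction of this step, whose barrier is 4.7 kcal/mol in electronic energy and 20.1 kcal/mol in free energy. At the saddle point the two partners travel and tumble as one body; the free motion that is lost shows in the entropy term, +14.3 kcal/mol by itself. 339 steps of the class are counted: their median correction is +15.1 kcal/mol, and four of five run from +14.2 kcal/mol to +16.0 kcal/mol; this step's correction lies inside that range. The class's lesson for a further step: electronic barrier plus 15.1 kcal/mol for the barrier in free energy; a margin of 0.9 kcal/mol covered at least four in five counted steps. The rule's answer for this step is 19.8 kcal/mol, the calculated barrier 20.1 kcal/mol; they part by 0.3 kcal/mol: inside the margin.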